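`O[C@@H](Cc1ccccc1)C[C:6](c1ccccc1)=[O:4].[MnH:8]<-1<-2(<-[NH:5](CC[P:1]2(C)C)CC[P:7]1(C)C)(<-[C-]#[O+])<-[C-]#[O+]`

A: Watch the bonds around H8 in this step: `O[C@@H](Cc1ccccc1)C[C:6](c1ccccc1)=[O:4].[MnH:8]<-1<-2(<-[NH:5](CC[P:1]2(C)C)CC[P:7]1(C)C)(<-[C-]#[O+])<-[C-]#[O+]>>[Mn+:8]<-1<-2(<-[C-]#[O+])(<-[C-]#[O+])<-[P:7](C)(CC[NH:5]1CC[P:1]2(C)C)C.O[C@@H](Cc1ccccc1)C[C@@H:6](c1ccccc1)[O-:4]`
By the drawing, C6-H8 forms, and Mn8-H8 breaks.

B: Which tools gave the geometries?

A: Both energies and geometries stem from a neural network potential named OrbMol v2.

B: What sits on the metal?

A: The ligands on Mn8 at the start include two carbon monoxide ligands and an amine pincer with two dimethylphosphino arms. Ethylene bridges tie N5 to P1 and to P7, and each arm closes a five-membered ring with Mn8. H8 sits on the metal too, and H5 sits on N5.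

B: And the partner?

A: A ketone. C6 bears O4 and a phenyl group, and its chain carries a hydroxyl group on a defined stereocentre before ending in a benzyl group.

B: What kind of step is this, then?

A: The step is the shift of a hydride from a pincer complex of manganese to a carbonyl group, as far as the ion pair.

B: Do the partners begin apart, as the drawing has them?

A: The two molecules lie together as a single complex at the start.

B: In the last drawing C6 bears the former H8, O4, the phenyl group and that chain, with its configuration set, and the pincer and both carbon monoxide ligands remain on Mn8. Does H8 part from the metal entirely?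

A: The drawing omits it, but at the end H8 is still held by Mn8 as well.

B: The last drawing also puts a charge on Mn8 and another on O4. What becomes of them?

A: The step ends at an ion pair, in which O4 is held by H5 on N5.

B: Which spin state applies?

A: The complex was computed as a singlet throughout.

B: What lengths do you have for the start and the end?

A: No bond lengths are given for the start and the end, as too few were checked.

B: Then take the saddle point. Where is H8 there?

A: C6-H8 stands at 1.68 Å at the saddle, and Mn8-H8 is 1.71 Å at the saddle. The angle Mn8-H8-C6 is 150° in the transition structure.

B: And the carbonyl group and the hydrogen on the amine?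

A: O4-C6 is 1.25 Å in the transition state, and N5-H5 is 1.03 Å in the transition structure. O4···H5 is 1.81 Å in the transition state.

B: How does the pincer sit on the metal there?

A: Mn8-N5 is 2.14 Å in the transition structure, and Mn8-P1 is 2.25 Å at the saddle point. At the transition state Mn8-P7 reads 2.26 Å.

B: Now the energies. What stands behind them?

A: OrbMol v2 imitates ωB97M-V/def2-TZVPD, and a small network trained at that level on like steps corrected the electronic energies.

B: Is the motion of the hydrogen counted in full?

A: Zero-point energy is left out of the electronic energies, while a hydrogen moves in this step.

B: From what zero do you count?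

A: Barriers count from the starting form, in gas-phase electronic energy. The path runs through a saddle point 5.4 kcal/mol above the start. The barrier is counted from a single conformer and arrangement of the partners, and a lower one may exist.

B: And how do the two ends compare?

A: The end minus the start is -0.6 kcal/mol, too little to call one the lower.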